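`[CH:3]#[N+:9][O-:4].COC(=O)[C:6](C(F)(F)F)=[O:1]`

Take C3-O1 and O4-C6, the two bonds to be made, and read them off the reaction as drawn: `[CH:3]#[N+:9][O-:4].COC(=O)[C:6](C(F)(F)F)=[O:1]>>COC(=O)[C@:6]1(C(F)(F)F)[O:4][N:9]=[CH:3][O:1]1`. As drawn, from left to right, this step is a 1,3-dipolar cycloaddition of a nitrile oxide to a carbonyl group.

What are you looking at on the left? One molecule, `[CH:3]#[N+:9][O-:4]`, is a chain of three atoms: C3 carries one hydrogen and a triple bond to N9, N9 carries the formal positive charge, and O4 carries the formal negative one. Its partner, `COC(=O)[C:6](=[O:1])C(F)(F)F`, is a ketone and a methyl ester in one molecule, and the reacting group is the ketone carbonyl, with C6 double-bonded to O1.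

What sits at C6? You find a trifluoromethyl group and the methyl ester group, one on each of its two remaining bonds.

And on the right? You have one molecule, `COC(=O)[C@@:6]1(C(F)(F)F)[O:1][CH:3]=[N:9][O:4]1`, a ring of five atoms that runs C6, O4, N9, C3, O1 and back to C6.

What is gone? No pair of bonded atoms comes apart. C3-N9, triple on the left, is a double bond on the right, and O1-C6 drops to a single bond. Both formal charges have disappeared. C6 now has four different neighbours, and the product is drawn with one definite configuration at that carbon.

A reaction energy is the difference between the separate, relaxed molecules of the two sides; the comparison is of electronic energies in the gas phase; only the level of the energy changes: the geometries are those of B3LYP-D3(BJ)/def2-SVP. At B3LYP/def2-SVP this step's reaction energy is -30.8 kcal/mol; at B3LYP-D3(BJ)/def2-SVP it is -35.4 kcal/mol; the shift is -4.6 kcal/mol. For this class (73 counted steps), the median shift is -5.1 kcal/mol and eight of ten fall between -5.7 kcal/mol and -4.2 kcal/mol; this step, one of those counted, lies inside that span. For a further step in this class, the estimate of the reaction energy at B3LYP-D3(BJ)/def2-SVP is the value at B3LYP/def2-SVP less 5.1 kcal/mol, with a margin of 0.9 kcal/mol, that span's farthest reach from its median; such a margin covers the move from one level to the other and says nothing of the error left at the second. For this step the rule yields -30.8 kcal/mol less 5.1 kcal/mol, that is -35.9 kcal/mol; the value computed at B3LYP-D3(BJ)/def2-SVP is -35.4 kcal/mol, a gap of 0.5 kcal/mol, inside the margin.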